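Which bonds change when this azide reacts with this alkene, and what does the path look like?

Let us go slowly, and begin at the reactant end of the path, with the two molecules as drawn. The azide is `N#Cc1ccc([N:8]=[N+:2]=[N-:4])cc1`, and the alkene is `C[C:6](C(=O)C(F)(F)F)=[CH2:9]`. In the azide the three nitrogens stand in a chain: N8 carries the benzene ring, N2 in the middle has a formal plus charge, and N4 at the tip has a formal minus charge. The benzene ring bears a cyano group opposite N8. In the alkene, C9 is a methylene end joined by the double bond to C6, and C6 carries a methyl group and a carbonyl group, whose carbon in turn bears a trifluoromethyl group.

The whole change, as drawn, is this: `N#Cc1ccc([N:8]=[N+:2]=[N-:4])cc1.C[C:6](C(=O)C(F)(F)F)=[CH2:9]>>C[C@:6]1(C(=O)C(F)(F)F)[N:4]=[N:2][N:8](c2ccc(C#N)cc2)[CH2:9]1`. As drawn, from left to right, this step is a 1,3-dipolar cycloaddition of an azide to an alkene.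

Now read the two sides against each other, atom by atom. Two bonds form, N8-C9 and N4-C6, and they tie the chain of nitrogens to the two alkene carbons. A ring of five atoms closes in the drawn product: N8, N2, N4, C6 and C9. N8-N2 drops to a single bond, and C9-C6 drops to a single bond too. N2-N4 is drawn double on both sides.

To walk along the path we need two conventions. By bond order is meant the Wiberg bond order in the IAO basis, by charge the IAO charge. Unless something else is named, barriers are counted from the complex of the two partners and given in electronic energy, in the gas phase, at B3LYP-D3(BJ)/def2-SVP.

Take the pairs of atoms that the new bonds will join, N8 with C9 and N4 with C6. The point at 3% of the stretch of the path in which the bonds change has an electronic energy at B3LYP-D3(BJ)/def2-SVP in the gas phase of 8.2 kcal/mol above the complex of the two partners, with 2.43 Å for N8-C9 (bond order 0.08), 2.68 Å for N4-C6 (0.04).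

Where does the transition state lie? The transition state comes at 44% of the stretch of the path in which the bonds change. How high does it stand? The climb comes out as a barrier that comes to 17.0 kcal/mol in electronic energy above the complex of the two partners at B3LYP-D3(BJ)/def2-SVP in the gas phase. Beside it stands a barrier that comes to 20.9 kcal/mol in electronic energy above the complex of the two partners at ωB97M-V/def2-TZVP//B3LYP-D3(BJ)/def2-SVP in the gas phase. How far have the bond changes come at the transition state? Judged by how far the bond changes have come at the transition state, 36% on average (under 40% early, over 60% late), the transition state is early; the per cent of the stretch says where it lies on the way, which is another measure. Along the path the bonds change in one stage.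

Move on along the path, past the transition state, and return to the same pairs, N8 with C9 and N4 with C6. The point at 98% of the stretch of the path in which the bonds change has an electronic energy at B3LYP-D3(BJ)/def2-SVP in the gas phase of 9.8 kcal/mol below the complex of the two partners, with 1.51 Å for N8-C9 (bond order 0.93), 1.64 Å for N4-C6 (0.86). The point at 98% of that stretch is not the path's end: its energy stands 7.3 kcal/mol above the minimum at the product end of the path. The calculation finds a reaction energy that comes to -17.1 kcal/mol in electronic energy between the minima at the two ends of the path at B3LYP-D3(BJ)/def2-SVP in the gas phase.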